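Exam question: describe how the step `O=[N+]([O-])[C:2](/[CH:5]=[CH:9]/CCC[CH:1]=[CH2:4])=[CH2:3]>>O=[N+]([O-])[C:2]1=[CH:5][C@H:9]2CCC[C@H:1]2[CH2:4][CH2:3]1` runs from its reactant end to its product end.

Two bonds have to form, C9-C1 and C3-C4. C9-C5 drops to a single bond, C2-C3 drops to a single bond, C1-C4 drops to a single bond, and C5-C2 rises to a double bond. In the reactant, C3, C2, C5 and C9 make up a chain of alternating double and single bonds, and C1 and C4 hold the other carbon-carbon double bond. C2 carries the nitro group, C3 and C4 are methylene ends, and C5, C9 and C1 each carry one hydrogen. A chain of three methylene groups joins C9 to C1, so both new bonds are made within one molecule. The product as drawn has a five-membered ring that shares one bond with a six-membered ring, and the nitro group stands on the carbon-carbon double bond of the six-membered ring. C9 and C1 are the two carbons shared by the rings.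

As drawn, from left to right, this step is an intramolecular Diels-Alder reaction.

Two conventions apply to the numbers that come next. Unless something else is named, an energy here is an electronic energy at B3LYP-D3(BJ)/def2-SVP in the gas phase and a barrier is counted from the minimum at the reactant end of the path. Also, by bond order is meant the Wiberg bond order in the IAO basis.

Where does the transition state lie? The transition state comes at 41% of the stretch of the path in which the bonds change. Judged by how far the bond changes have come at the transition state, 33% on average (under 40% early, over 60% late), the transition state is early; the per cent of the stretch says where it lies on the way, which is another measure. The path has a single stage.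

Along the path the atoms to watch are C9, C1, C3 and C4. At the saddle point the ring fusion at C9-C1 is cis. What do C9-C1 and C3-C4 show at that point? 41% into the stretch of the path in which the bonds change, the electronic energy at B3LYP-D3(BJ)/def2-SVP in the gas phase stands at 14.9 kcal/mol above the minimum at the reactant end of the path; C9-C1 is 2.46 Å long (bond order 0.24), C3-C4 is 2.12 Å long (0.42).

How high is the barrier? The calculation gives a barrier of 14.9 kcal/mol in electronic energy above the minimum at the reactant end of the path at B3LYP-D3(BJ)/def2-SVP in the gas phase, and beside it stands a barrier of 20.7 kcal/mol in electronic energy above the minimum at the reactant end of the path at ωB97M-V/def2-TZVP//B3LYP-D3(BJ)/def2-SVP in the gas phase.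

What do C9-C1 and C3-C4 show further along the path? 73% into the stretch of the path in which the bonds change, the electronic energy at B3LYP-D3(BJ)/def2-SVP in the gas phase stands at 4.8 kcal/mol below the minimum at the reactant end of the path; C9-C1 is 2.12 Å long (bond order 0.68), C3-C4 is 1.69 Å long (0.90). The point at 73% of that stretch is not the path's end: its energy stands 36.1 kcal/mol above the minimum at the product end of the path. The step has a -40.9 kcal/mol reaction energy in electronic energy between the minima at the two ends of the path at B3LYP-D3(BJ)/def2-SVP in the gas phase.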